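`[CH:7]#[N+:2][S-:1].CO[C@H](C)[CH:9]=[O:8]`

Student: When people quote the barrier of a step like this one, which number do they mean?

Tutor: Start with the bonds: C7-C9 and S1-O8 have to be made in `[CH:7]#[N+:2][S-:1].CO[C@H](C)[CH:9]=[O:8]>>CO[C@H](C)[C@H:9]1[CH:7]=[N:2][S:1][O:8]1`. Look at the left side. One partner is a chain of three heavy atoms, C7, N2 and S1, with a formal positive charge on N2 and a formal negative charge on S1. The other partner carries a carbonyl group, C9 double-bonded to O8, and next to C9 stands a carbon bearing a methoxy group and a methyl group. C7 bonds to C9 at one end of the chain and S1 bonds to O8 at the other end, so a ring closes. C9-O8 drops to a single bond. C7-N2, drawn triple on the left, is drawn double on the right. No bond is drawn as broken outright: every pair of atoms bonded on the left is still bonded on the right. The product holds a five-membered ring of two carbons, one nitrogen, one sulfur and one oxygen, and the carbon with the methoxy group hangs from it as a side chain. The step drawn here, read from left to right, is a 1,3-dipolar cycloaddition of a nitrile sulfide to a carbonyl group. This way round is computed here as a rival to the other one; whether partners of these two kinds take it in an experiment is not said here.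

Four questions stay open. How high is the saddle point on the way from the separated partners to this ring? How far does that height move when the method changes on the same structures? How far does it move when a surrounding medium is added? And where does the step end once the ring stands?

The word barrier carries a meaning once we say what is counted and from where. For this whole answer, the level is ωB97M-V/def2-TZVP//B3LYP-D3(BJ)/def2-SVP in the gas phase and the energies are given in electronic energy, unless something else is named; a barrier is counted from the separated molecules. For the saddle point of this step, the calculation finds a barrier in electronic energy above the separated molecules at ωB97M-V/def2-TZVP//B3LYP-D3(BJ)/def2-SVP in the gas phase that comes to 13.7 kcal/mol. That is one correct answer to your question, and there are others for the very same saddle point.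

Keep the structures and change the method that assigns them an energy. On the geometries optimised at B3LYP-D3(BJ)/def2-SVP, the saddle point's and those of the minima on both sides, the barrier in electronic energy above the separated molecules in the gas phase comes to 8.4 kcal/mol at B3LYP-D3(BJ)/def2-SVP, 15.0 kcal/mol at M06-2X/def2-TZVP, 12.3 kcal/mol at ωB97X-D/def2-SVP and 13.7 kcal/mol at ωB97M-V/def2-TZVP. Each of the other methods can be set against the level that optimised the geometries, which serves as the reference from here on. Set against B3LYP-D3(BJ)/def2-SVP, M06-2X/def2-TZVP//B3LYP-D3(BJ)/def2-SVP raises the barrier, counted from the separated molecules, by 6.6 kcal/mol, both in electronic energy in the gas phase. Set against B3LYP-D3(BJ)/def2-SVP, ωB97X-D/def2-SVP//B3LYP-D3(BJ)/def2-SVP raises the barrier, counted from the separated molecules, by 3.9 kcal/mol, both in electronic energy in the gas phase.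

One more setting remains, the medium around the molecules. For one medium, going from the gas phase to a conductor-like polarizable continuum model of acetonitrile at B3LYP-D3(BJ)/def2-SVP, in electronic energy, raises the barrier, counted from the separated molecules, by 4.2 kcal/mol, and going from the gas phase to the SMD (solvation model based on density) continuum model of acetonitrile at B3LYP-D3(BJ)/def2-SVP, in electronic energy, raises the barrier, counted from the separated molecules, by 3.9 kcal/mol. For the other, going from the gas phase to a conductor-like polarizable continuum model of toluene at B3LYP-D3(BJ)/def2-SVP, in electronic energy, raises the barrier, counted from the separated molecules, by 2.2 kcal/mol, while going from the gas phase to the SMD (solvation model based on density) continuum model of toluene at B3LYP-D3(BJ)/def2-SVP, in electronic energy, raises the barrier, counted from the separated molecules, by 2.1 kcal/mol.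

Now to where the ring leaves us. The step ends with a reaction energy of -24.2 kcal/mol in electronic energy between the minima at the two ends of the path at ωB97M-V/def2-TZVP//B3LYP-D3(BJ)/def2-SVP in the gas phase. Its reference counterpart is a reaction energy of -11.7 kcal/mol in electronic energy between the minima at the two ends of the path at B3LYP-D3(BJ)/def2-SVP in the gas phase.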